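What could the forecaster see? The structures, the bonds that change, the level and the medium. What could it not see? Any number from the calculation. The reader can start from the same drawing: `C[Si:3](C)(C)[C@H:1]1[CH:9]=[CH:7][CH:6]=[C:2]1c1ccoc1>>C[Si:3](C)(C)[C@@:2]1(c2ccoc2)[CH:1]=[CH:9][CH:7]=[CH:6]1`.

As drawn, from left to right, this step is a [1,5]-sigmatropic shift of a silyl group around a cyclopentadiene ring.

The drawing can be read without any computing. In the reactant the trimethylsilyl group stands on C1, a ring carbon that also carries a hydrogen, and the neighbouring carbon C2 bears the furan ring. In the product C2 carries both the silyl group and the furan ring. So Si3-C2 forms and Si3-C1 breaks. Around the ring, C1-C9 and C6-C7 rise to double bonds, while C2-C6 and C7-C9 drop to single bonds. Three things have to be known: how high the barrier is, how long the two bonds to silicon are at the transition state, and where on the path that state lies.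

The forecaster reasoned that silicon would bridge C1 and C2 with two roughly symmetric partial bonds. It reasoned that long, polarisable bonds to carbon would let silicon migrate readily. The furan ring on the destination carbon C2 should push the barrier up. It reasoned that the product would give up the conjugation of that ring with the diene and lie uphill of the reactant. The forecaster guessed a value for the barrier and a length for each of Si3-C1 and Si3-C2, and it judged the transition state to be central.

How high is the climb? An energy needs its terms stated: the level is ωB97M-V/def2-TZVP//B3LYP-D3(BJ)/def2-SVP in the gas phase and the energies are given in free energy (harmonic, 1 atm), unless something else is named; a barrier is counted from the minimum at the reactant end of the path. The calculation gives a 16.6 kcal/mol barrier in free energy (harmonic, 1 atm) above the minimum at the reactant end of the path at ωB97M-V/def2-TZVP//B3LYP-D3(BJ)/def2-SVP in the gas phase.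

The blind forecast of 17.0 kcal/mol for the barrier in free energy (harmonic, 1 atm) above the minimum at the reactant end of the path at ωB97M-V/def2-TZVP//B3LYP-D3(BJ)/def2-SVP in the gas phase came out 0.4 kcal/mol too high, which counts as a hit.

What has to be known next is where silicon stands between the two ring carbons. The bond that breaks starts with Si3-C1 at 1.94 Å at the reactant end of the path and comes to Si3-C1 at 2.23 Å at the transition state.

The forecast of 2.33 Å for Si3-C1 came out 0.10 Å too long, which counts as a hit.

The bond that forms ends with Si3-C2 at 1.97 Å at the product end of the path, and on the way there the optimised structure has Si3-C2 at 2.25 Å at the transition state.

The forecast of 2.38 Å for Si3-C2 came out 0.13 Å too long, which counts as a hit.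

Lengths are one measure; how far each bond has come needs another, and here the charges are IAO charges and the bond orders are of Wiberg's kind, in the IAO basis, at B3LYP-D3(BJ)/def2-SVP. What happens to the charge on the atoms involved? The calculation has Si3 with a charge of 1.12 e at the reactant end of the path and Si3 with a charge of 1.13 e at the transition state. The carbon that silicon leaves shows C1 with a charge of -0.36 e at the reactant end of the path and C1 with a charge of -0.24 e at the transition state. The carbon that receives it shows C2 with a charge of -0.01 e at the reactant end of the path and C2 with a charge of -0.09 e at the transition state.

And the ring? Its bonds show a bond order of 1.36 for C1-C9 and a bond order of 1.45 for C6-C7. The other pair of ring bonds shows a bond order of 1.30 for C2-C6 and a bond order of 1.43 for C7-C9.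

What of the two bonds to silicon themselves? The computed structure has a bond order of 0.37 for Si3-C1 and a bond order of 0.35 for Si3-C2. Si3-C1 has made 53% of its change in bond order, and Si3-C2 has made 48% of its change in bond order. On average the two forming and breaking bonds stand at 50% of their change in bond order. Do the two bonds move as a pair, or does one wait for the other? The path runs in one stage, and along the path Si3-C1 and Si3-C2 change together. The computed path also has a synchronicity of 0.95 at the transition state. Si3-C1 and Si3-C2 are about equally far along at the transition state.

The blind forecast that the transition state would be central holds: this is a central transition state.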